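As drawn, `CC(C)/[CH:5]=[S+:7]/[O-:1].CC(=O)[C:2]#[CH:4]>>CC(=O)[C:2]1=[CH:4][O:1][S:7][C@H:5]1C(C)C` sets an isopropyl group and one hydrogen on C5, which is doubly bonded to S7, and S7 carries O1, with a formal positive charge on sulfur and a formal negative charge on oxygen. On the other partner an acetyl group sits on C2 of the triple bond, and C4 bears a single hydrogen. The step drawn here, read from left to right, is a 1,3-dipolar cycloaddition of a sulfine (a thiocarbonyl oxide) to an alkyne. The bonds C5-C2 and O1-C4 form. C5-S7 drops to a single bond, and C2-C4 drops to a double bond. The product ring has five atoms: C2, C4, O1, S7 and C5.

The forecaster reasoned that sulfines are comparatively sluggish dipoles. It expected a barrier above those of the most reactive nitrogen-based dipoles. For the overall energy, the forecaster reasoned that a weak carbon-sulfur pi bond and an alkyne pi bond would be traded for two new bonds, one carbon-carbon and one carbon-oxygen, and that the charge separation of the sulfine would be relieved. Against this it expected a cost from the weak sulfur-oxygen bond kept in the ring and, mistakenly, from some lost conjugation at the acetyl group, which in fact stays conjugated with C2-C4 in the product. The forecaster judged that the gain should outweigh that cost.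

For the numbers that follow, energies are given in electronic energy at ωB97M-V/def2-TZVP//B3LYP-D3(BJ)/def2-SVP in the gas phase, unless something else is named, and a barrier is counted from the separated molecules. The calculation finds a barrier in electronic energy above the separated molecules at ωB97M-V/def2-TZVP//B3LYP-D3(BJ)/def2-SVP in the gas phase that comes to 16.4 kcal/mol for the saddle point. The blind forecast of 16.0 kcal/mol for the barrier in electronic energy above the separated molecules at ωB97M-V/def2-TZVP//B3LYP-D3(BJ)/def2-SVP in the gas phase lies 0.4 kcal/mol under the calculated value and counts as a hit.

Zero-point energy enters with a barrier in electronic energy with zero-point energy above the separated molecules at ωB97M-V/def2-TZVP//B3LYP-D3(BJ)/def2-SVP in the gas phase that comes to 17.7 kcal/mol. Enthalpy brings a barrier in enthalpy above the separated molecules at ωB97M-V/def2-TZVP//B3LYP-D3(BJ)/def2-SVP in the gas phase that comes to 17.1 kcal/mol. Free energy under the harmonic treatment comes as a barrier in free energy (harmonic, 1 atm) above the separated molecules at ωB97M-V/def2-TZVP//B3LYP-D3(BJ)/def2-SVP in the gas phase that comes to 30.5 kcal/mol. The low modes after Grimme give a barrier in free energy (low modes after Grimme, 1 atm) above the separated molecules at ωB97M-V/def2-TZVP//B3LYP-D3(BJ)/def2-SVP in the gas phase that comes to 31.3 kcal/mol.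

The standard state of a free energy for dissolved molecules is the reference concentration at which each species is counted, a fixed molar concentration in place of a gas at fixed pressure. The harmonic treatment on that scale yields a barrier in free energy (harmonic, 1 M) above the separated molecules at ωB97M-V/def2-TZVP//B3LYP-D3(BJ)/def2-SVP in the gas phase that comes to 28.6 kcal/mol. The treatment of low modes after Grimme on the same scale yields a barrier in free energy (low modes after Grimme, 1 M) above the separated molecules at ωB97M-V/def2-TZVP//B3LYP-D3(BJ)/def2-SVP in the gas phase that comes to 29.4 kcal/mol.

The path closes with a reaction energy in electronic energy between the minima at the two ends of the path at ωB97M-V/def2-TZVP//B3LYP-D3(BJ)/def2-SVP in the gas phase that comes to -52.3 kcal/mol. The same path shows a reaction energy in electronic energy between the minima at the two ends of the path at B3LYP-D3(BJ)/def2-SVP in the gas phase that comes to -62.6 kcal/mol. The two sides show a reaction energy in electronic energy between the separate, relaxed molecules of the two sides at ωB97M-V/def2-TZVP//B3LYP-D3(BJ)/def2-SVP in the gas phase that comes to -60.6 kcal/mol. The blind forecast of -40.0 kcal/mol for the reaction energy in electronic energy between the separate, relaxed molecules of the two sides at ωB97M-V/def2-TZVP//B3LYP-D3(BJ)/def2-SVP in the gas phase lies 20.6 kcal/mol over the calculated value.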